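Start with what hangs on the ring in the drawing of this step: `C[N:5]1[C:9](=[O:8])[C:3](=O)[C:6](Oc2ccccc2)=[C:1]1C(F)(F)F>>C/[N:5]=[C:1](\C(F)(F)F)[C:6](Oc1ccccc1)=[C:3]=O.[C-:9]#[O+:8]`. The ring nitrogen N5 carries a methyl group. One neighbour of N5 is C1, which carries a trifluoromethyl group. The other neighbour of N5 is C9, a carbonyl carbon double-bonded to O8. C6 stands next to C1 and carries a phenoxy group, attached through the phenoxy oxygen. C3 stands between C6 and C9 and is the second carbonyl carbon; its oxygen has no label in the drawing and stays on C3 in the product. The one double bond inside the ring joins C1 and C6. The two carbonyl carbons, C9 and C3, are bonded directly to each other, and C9 is the one attached to the nitrogen.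

As drawn, from left to right, this step is a loss of carbon monoxide from a pyrrole-2,3-dione to an imidoylketene.

Now walk round the reactant, `C[N:5]1[C:9](=[O:8])[C:3](=O)[C:6](Oc2ccccc2)=[C:1]1C(F)(F)F`, a five-membered ring of N5, C9, C3, C6 and C1. Two bonds break: N5-C9 and C9-C3. Both are bonds of C9, the carbon that carries O8. Once both are cut, C9 and O8 make up a molecule of their own, carbon monoxide, `[C-:9]#[O+:8]`. C9-O8 is drawn as a double bond in the reactant and as a triple bond in that small molecule, with a formal minus charge on C9 and a formal plus charge on O8.

The other four ring atoms, with everything they carry, open out into a chain, `C/[N:5]=[C:1](/[C:6](=[C:3]=O)Oc1ccccc1)C(F)(F)F`. Three more bonds change in the drawing. N5-C1 rises to a double bond. C3-C6 rises to a double bond. C6-C1 drops to a single bond. In the chain, C3 has double bonds to C6 and to its own oxygen, which makes up the ketene end of the molecule. N5 still carries its methyl group, and C1 still carries its trifluoromethyl group. C6 still carries the phenoxy group, whose phenyl ring is now the one ring in the molecule. No two atoms that stood apart in the reactant are joined in the products, and one molecule goes in while two come out.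

At B3LYP-D3(BJ)/def2-SVP in the gas phase: electronic energies, counted from the minimum at the reactant end of the path; a bond's progress is the share made of its change in Wiberg bond order between the path's two ends. The step has a barrier of 49.9 kcal/mol and a reaction energy of +42.9 kcal/mol. The saddle point in numbers: N5-C9 2.19 Å (bond order 0.25) and C9-C3 2.33 Å (bond order 0.20). On the mean the two breaking bonds have come 78% of their way at the saddle point; the 182 steps of its class computed alike show a median of 74%, eight of ten between 71% and 77%: this step lies at the upper edge of that span, within a point of its end. Cut in two at their median reaction energy, +37.8 kcal/mol, these steps part so: the less uphill half has its saddle points at a median of 73%, the other half at 75%: in this class the bonds have come less far at the saddle points of the less uphill steps; this step is of the more uphill half. Its class beside two others computed alike, in the order of their median reaction energies; each gives that median and the median of how far the bonds have come at the saddle points: a Diels-Alder reaction with an alkyne as the dienophile, 78 steps: -54.9 kcal/mol, 29%; a rearrangement of an isocyanide to a nitrile, 195 steps: -19.3 kcal/mol, 61%; this step's class, 182 steps: +37.8 kcal/mol, 74%. In this step's class the bonds have come within 3 points of the class's median in eight of ten or more of the steps: so much to allow for on a next step of the class; less far the less uphill that next step is. B3LYP-D3(BJ)/def2-SVP puts this step's reaction energy too high: on the same geometries ωB97M-V/def2-TZVP gives +34.2 kcal/mol. At ωB97M-V/def2-TZVP the median reaction energy for this step's class would be about +29 kcal/mol in place of +37.8 kcal/mol.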